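In the pyrone `O=c1o[cH:8][cH:3][cH:5][c:6]1C(F)(F)F` the trifluoromethyl group sits on C6, which is bonded to the ring carbonyl carbon on one side and to C5 on the other, while C8 carries a hydrogen and is bonded to the ring oxygen. In the alkyne `CN(C)C(=O)[C:9]#[CH:7]` the dimethylamide group stands on C9, attached through its carbonyl carbon, and C7 is the terminal carbon with its hydrogen. The product is `CN(C)C(=O)[C:9]1=[CH:7][C@@:6]2(C(F)(F)F)C(=O)O[C@@H:8]1[CH:3]=[CH:5]2`. As drawn, from left to right, this step is a Diels-Alder reaction of a 2-pyrone with an alkyne.

Two bonds are new on the product side: C6-C7 and C8-C9. No link between two atoms is gone. C6-C7 joins the carbon bearing the trifluoromethyl group to the terminal alkyne carbon, and C8-C9 joins the carbon next to the ring oxygen to the carbon bearing the dimethylamide group. In the product C6 has four carbon neighbours: the trifluoromethyl carbon, the carbonyl carbon, C5 and C7. The neighbours of C8 are its hydrogen, the ring oxygen, C3 and C9. Both atoms are stereocentres as drawn, and they are the bridgeheads of a bicyclic product, joined through the carbonyl carbon and ring oxygen, through C5 and C3, and through C7 and C9. C5-C3 rises to a double bond. C6-C5 and C3-C8 each drop to a single bond. C7-C9 drops from a triple to a double bond.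

Reaction energies are differences between the separate, relaxed molecules of the two sides; both levels are run on one set of geometries, from B3LYP-D3(BJ)/def2-SVP; electronic energies in the gas phase are used throughout. At B3LYP-D3(BJ)/def2-SVP this step's reaction energy is -40.4 kcal/mol; at ωB97M-V/def2-TZVP it is -42.7 kcal/mol; the shift is -2.3 kcal/mol. Over 389 counted steps of this class, the shift has a median of -2.1 kcal/mol, eight of ten from -3.2 kcal/mol to -1.2 kcal/mol; this step, one of those counted, lies inside that span. Given a further step of the class, its reaction energy at B3LYP-D3(BJ)/def2-SVP less 2.1 kcal/mol stands for the one at ωB97M-V/def2-TZVP; 1.1 kcal/mol is the margin (how far that span reaches from its median); it is the shift's spread that the margin measures: how near either level comes to the true value is another matter. Worked on this step, -40.4 kcal/mol less 2.1 kcal/mol makes -42.5 kcal/mol; at ωB97M-V/def2-TZVP the calculation gives -42.7 kcal/mol; the difference, 0.2 kcal/mol, is inside the margin.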